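`CC[N:4]=[N+:3]=[N-:8].Fc1cccc([C:9]#[CH:5])c1>>CC[n:4]1[n:3][n:8][c:9](-c2cccc(F)c2)[cH:5]1`

`COC[N:4]=[N+:3]=[N-:8].Fc1cccc([C:9]#[CH:5])c1>>COC[n:4]1[n:3][n:8][c:9](-c2cccc(F)c2)[cH:5]1`

One class holds both reactions shown: taken from left to right as drawn, either one is a 1,3-dipolar cycloaddition of an azide to an alkyne.

A single group separates the two reactions: an ethyl group in the ethyl member, a methoxymethyl group in the methoxymethyl member. Each left-hand side holds two molecules. One is the azide, a chain of the three nitrogen atoms N4, N3 and N8, with a formal positive charge on N3 and a formal negative charge on N8. The other is an alkyne with the triple bond C5-C9: C5 carries a hydrogen atom, and C9 carries a phenyl ring with a fluorine atom meta to the point of attachment. Each right-hand side is one molecule, a triazole, and it carries no formal charges. Its ring has five atoms. The ring sequence is N4, N3, N8, C9, C5. In both members the right-hand side has two bonds that the left-hand side lacks, N4-C5 and N8-C9, and no pair of atoms bonded on the left-hand side is parted on the right-hand side. The changed group is bonded directly to N4 on each side: N4 is the end nitrogen of the azide on the left-hand side, a ring nitrogen on the right-hand side, and one atom of the new bond N4-C5. In the methoxymethyl member a methylene carbon links N4 to the oxygen atom, which carries a methyl group.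

Reaction energies are ranked with their signs, the more negative being the lower, and not ranked at 1.0 kcal/mol or less apart; one definition serves both members: right-hand side less left-hand side, taken between the separate, relaxed molecules of the two sides; the structures of reactants and products were optimised once, at B3LYP-D3(BJ)/def2-SVP, and both levels use them; only the level changes; the reaction energies stay electronic and in the gas phase.

Taken at B3LYP-D3(BJ)/def2-SVP, the reaction energy is -76.5 kcal/mol in the ethyl member's case and -75.7 kcal/mol in the methoxymethyl member's; neither is named as the lower, since 0.8 kcal/mol is too close to call.

At ωB97M-V/def2-TZVP the reaction energy of the ethyl member is -76.5 kcal/mol and that of the methoxymethyl member -75.4 kcal/mol; the two differ by 1.1 kcal/mol, with the ethyl member the lower.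

Run the methoxymethyl member's reaction forwards and the ethyl member's backwards, on paper: the energy of that exchange is the methoxymethyl member's reaction energy less the ethyl member's.

On going from B3LYP-D3(BJ)/def2-SVP to ωB97M-V/def2-TZVP the reaction energy of the ethyl member shifts by 0.0 kcal/mol, the one of the methoxymethyl member by +0.3 kcal/mol; with its sign, the difference is +0.8 kcal/mol before and +1.1 kcal/mol after the change, 0.3 kcal/mol apart.

The count for this class covers 420 pairs built from 327 reactions: the median shift of a reaction energy is 0.6 kcal/mol in size, the median change of a difference 0.4 kcal/mol; eight in ten differences change by 0.8 kcal/mol or less; ranking is possible at B3LYP-D3(BJ)/def2-SVP for 264 pairs: at ωB97M-V/def2-TZVP the ranking comes out the same in 237, opposite in none, too close to call in 27; the pairs counted for the class include this pair.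

If a pair is a new one of this class, carry the difference at B3LYP-D3(BJ)/def2-SVP over unchanged; eight times out of ten the difference at ωB97M-V/def2-TZVP lies within 0.8 kcal/mol of that; the ranking is kept in 237 of 264 ranked pairs; for a single reaction energy the median shift is 0.6 kcal/mol: above a difference's 0.4 kcal/mol, yet under twice that; whether either level is right in itself, these counts do not say.

This pair's own difference changes by 0.3 kcal/mol between the two settings, within the rule's 0.8 kcal/mol; at B3LYP-D3(BJ)/def2-SVP no lower member can be named, while at ωB97M-V/def2-TZVP the ethyl member lies lower.

How often such an estimate holds was counted on some computed cases of the class; for further cases it may hold less often.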